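What the forecaster could see was the drawn reaction and the list of bonds that change, with the level and the medium named; what it could not see was any number of the calculation. The reaction as drawn is `C=[CH:5][C@@:7](C)(O)[C:3](C)(C)[CH:9]=O>>C[C:3](C)=[C:7](C)O.C=[CH:5][CH:9]=O`.

What do the structures say? In the reactant C7 carries a methyl group, a hydroxyl group and the vinyl group, whose inner carbon is C5. Its fourth neighbour is C3, a quaternary carbon with two methyl groups and the aldehyde carbon C9. On the right stand two molecules: an enol, with C3 doubly bonded to C7, and an unsaturated aldehyde in which C9 is joined to C5. So C9-C5 forms, C7-C5 breaks and C3-C9 breaks, while C7-C3 rises to a double bond. No hydrogen moves, and the hydroxyl group stays on C7. The atoms C3, C9, C5 and C7 make up the ring of four atoms at the transition state.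

How high should the pass be? The forecaster reasoned that a four-electron reorganisation through this cyclic array would have no favourable cyclic arrangement to lean on. It reasoned that the geometry would be highly distorted with C9 bridging C3 and C5. Such a passage should cost a barrier above those of ordinary pericyclic rearrangements.

What should the breaking bonds look like at the top? The forecaster expected both of them to be considerably stretched. It reasoned that C7-C5 would be the longer of the two. The forecaster argued that C7 would gain no compensation beyond the forming double bond.

Where on the path should the top lie? The forecaster reasoned that bond breaking would have gone a good way, and that the new bond and the enol double bond would still be incomplete. It concluded that the transition state would be central, roughly midway along the path.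

How high is the pass in the calculation? Unless something else is named, an energy here is an electronic energy at M06-2X/def2-TZVP on geometries from B3LYP-D3(BJ)/def2-SVP in the gas phase, and a barrier is counted from the minimum at the reactant end of the path. The calculation gives a barrier in electronic energy above the minimum at the reactant end of the path at M06-2X/def2-TZVP//B3LYP-D3(BJ)/def2-SVP in the gas phase that comes to 64.7 kcal/mol. The blind forecast of 60.0 kcal/mol for the barrier in electronic energy above the minimum at the reactant end of the path at M06-2X/def2-TZVP//B3LYP-D3(BJ)/def2-SVP in the gas phase was 4.7 kcal/mol too low. The step as a whole comes with a reaction energy in electronic energy between the minima at the two ends of the path at M06-2X/def2-TZVP//B3LYP-D3(BJ)/def2-SVP in the gas phase that comes to 13.6 kcal/mol.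

How long are the bonds at the saddle point? The two breaking bonds start from C7-C5 measuring 1.52 Å at the reactant end of the path and C3-C9 measuring 1.53 Å. The optimised structure of the saddle point has C7-C5 measuring 2.12 Å at the transition state. The forecast of 2.30 Å for C7-C5 was 0.18 Å too long. The other breaking bond stands at C3-C9 measuring 1.59 Å. The forecast of 2.15 Å for C3-C9 was 0.56 Å too long. C7-C5 at the transition state, 2.12 Å, is longer than C3-C9, 1.59 Å. The forming bond shows C9-C5 measuring 1.79 Å at the transition state and C9-C5 measuring 1.48 Å at the product end of the path.

The charges are IAO charges and the bond orders are of Wiberg's kind, in the IAO basis, at B3LYP-D3(BJ)/def2-SVP. Where does charge gather on the ring atoms? The vinyl carbon carries a charge of -0.14 e on C5 at the reactant end of the path and then a charge of -0.23 e on C5 at the transition state. Its old neighbour has a charge of 0.23 e on C7 at the reactant end of the path and then a charge of 0.36 e on C7 at the transition state. The aldehyde carbon shows a charge of 0.26 e on C9 at the reactant end of the path and then a charge of 0.19 e on C9 at the transition state. The quaternary carbon shows a charge of -0.02 e on C3 at the reactant end of the path and then a charge of -0.03 e on C3 at the transition state.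

What remains is the position of the saddle point on the path. It carries a C9-C5 bond order of 0.61, a C7-C5 bond order of 0.34 and a C3-C9 bond order of 0.84. Between the two carbons of the enol stands a C7-C3 bond order of 1.00. In terms of progress, C9-C5 stands at 58% of its change in bond order; C7-C5 stands at 66% of its change in bond order; C3-C9 stands at 13% of its change in bond order. The three forming and breaking bonds have made 46% of their change in bond order on average. The path runs in one stage. The blind forecast that the transition state would be central holds: the transition state is central.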